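The ring where the bonds change at the saddle point has six atoms and is a chair, and those atoms carry the labels in `c1cc([C@@H:9]([O:7][CH:6]=[CH2:2])[CH:4]=[CH2:5])ccn1>>c1cc(/[CH:9]=[CH:4]/[CH2:5][CH2:2][CH:6]=[O:7])ccn1`.

Start on the left side as drawn. C9 is the hub: a stereocentre carrying one hydrogen, the nitrogen heterocycle at the carbon opposite the ring nitrogen, O7 and C4. Going one way from C9, O7 leads to C6, and C6 is double-bonded to the methylene end C2. That is the vinyl ether half. Going the other way, C4 is double-bonded to the methylene end C5. That is the allyl half. So the reactant is an allyl vinyl ether, and the open chain runs C2, C6, O7, C9, C4, C5, with the two methylene ends unbonded on this side.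

Now the right side, bond by bond. C2-C5 forms, which joins the two methylene ends. O7-C9 breaks, which takes the oxygen off the hub. That makes one bond made and one bond lost; the other four change order. C6-O7 rises to a double bond, and C6 is now an aldehyde carbon. C2-C6 drops to a single bond. C9-C4 rises to a double bond, drawn trans and carrying the nitrogen heterocycle on C9, so C9 is no longer a stereocentre. C4-C5 drops to a single bond. The product is a straight chain from the aldehyde carbon C6 through the methylene carbons C2 and C5 to the alkene C4 and C9. No hydrogen moves, the nitrogen heterocycle is the same on both sides, and neither side has a formal charge. This is a Claisen rearrangement.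

How high is the barrier to this shift of bonds?

Each number in a solvent rests on single points at the gas-phase geometries, in electronic energy at B3LYP-D3(BJ)/def2-SVP, and is set against the gas phase; the barrier is counted from the minimum at the reactant end of the path; up to 0.5 kcal/mol counts as about the same.

The calculation gives this rearrangement a barrier of 23.1 kcal/mol in the gas phase.

For acetonitrile, the conductor-like model lowers the barrier by 1.4 kcal/mol; SMD lowers it by 1.5 kcal/mol.

For toluene, the conductor-like model lowers the barrier by 0.8 kcal/mol; SMD lowers it by 1.0 kcal/mol.

Acetonitrile leaves the barrier 0.6 kcal/mol below where toluene leaves it, both in the conductor-like model.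

Charges are IAO charges.

The labelled atoms are C2 and C6 of the vinyl group on oxygen, O7 itself, C9 with the nitrogen heterocycle, and C4 and C5 of the allyl end; at them C2-C5 forms, O7-C9 breaks, C6-O7 and C9-C4 rise to double bonds, and C2-C6 and C4-C5 drop to single bonds.

Signs aside, the labelled atoms bear about as much charge at the transition state as at the reactant end of the path.

In every 100 steps computed alike whose labelled atoms bear about as much charge, signs aside, at the transition state, acetonitrile in the conductor-like model lowers the barrier in 48, raises it in 17 and leaves it about the same in 35: this step belongs to the 48 with the lower barrier; in SMD acetonitrile lowers this step's barrier.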